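`C[C@]12C[CH2:9][C@H:6](C1)[O:3]2>>C[C@]1(C[CH3:9])C[C-:6]=[O+:3]1` is the first reaction, and `C[C:2](C)([NH2:7])[CH2:4][O:11]O>>C[C:2](C)([O:11]O)[CH2:4][NH2:7]` is the second reaction. Do two barriers keep their order and their distance from each other when one walks from electronic energy to free energy?

Before any energy, what has to be known is what each molecule is. Take the first reaction. Its reactant, `C[C@]12C[CH2:9][C@H:6](C1)[O:3]2`, is a bicyclic ether built from carbon, hydrogen and a single oxygen. A quaternary carbon carries a methyl group and is one bridgehead. The other bridgehead is C6, which carries H6. Three bridges join the two bridgeheads: the oxygen O3 alone, one methylene group alone, and a chain of two methylene groups whose end at C6 is C9. Read as rings, the skeleton holds a four-membered cyclic ether, a five-membered cyclic ether and a five-membered carbon ring.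

Which bonds change here? C6-C9 breaks, and the two-carbon bridge is open. C6-H6 breaks and C9-H6 forms: the hydrogen passes from the bridgehead to the freed methylene end. C6-O3 rises to a double bond. What is there at the end that was absent at the start? The product is `C[C@]1(C[CH3:9])C[C-:6]=[O+:3]1`. The quaternary carbon now bears an ethyl group, whose methyl end is C9 with the former H6 on it. Of the rings, the four-membered cyclic ether alone remains. C6 has given up its hydrogen and is drawn with a negative formal charge, O3 with a positive one. At the saddle point three of the four named atoms form a ring, and a bond that changes lies outside it.

Now the second reaction. Its reactant, `C[C:2](C)([NH2:7])[CH2:4][O:11]O`, is an open chain. C2 bears two methyl groups, the amino group with N7, and the methylene carbon C4. C4 holds a hydroperoxy group through O11. What changes? C2-N7 breaks and C4-O11 breaks; C4-N7 forms and C2-O11 forms. The product, `C[C:2](C)([O:11]O)[CH2:4][NH2:7]`, has the two groups in exchanged places: the hydroperoxy group stands on C2, the amino group on C4. The oxygen-oxygen bond and the methyl groups are drawn alike on both sides of the arrow, and the drawing has no formal charge anywhere. At the transition state the reacting atoms form a ring of four atoms.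

Where are the two alike, and where do they part, going by the drawings alone? Each is an isomerisation, and each has a carbon without hydrogen that bears at least one methyl group and a heteroatom. Beyond that the list of differences is long. One molecule is bicyclic, the other has no ring. One holds a single oxygen, the other two oxygens and a nitrogen. One product carries formal charges, the other is drawn neutral throughout. In one case a ring opens and a hydrogen moves; in the other the amino group and the hydroperoxy group each move to the neighbouring carbon. Which of these features does the comparison single out? On that point, one or more of the bonds that form or break in the first reaction end at a hydrogen atom, in the second reaction none does; both start from one molecule and end as one.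

What must be fixed before an energy can mean anything? The level is ωB97M-V/def2-TZVP on geometries from B3LYP-D3(BJ)/def2-SVP in the gas phase throughout; each barrier is counted from the minimum at the reactant end of the path. Zero-point and thermal terms come from the frequencies at B3LYP-D3(BJ)/def2-SVP, at 298.15 K. The first reaction's barrier in kcal/mol: electronic energy 76.0; with zero-point energy 71.6; enthalpy 71.9; free energy (harmonic, 1 atm) 71.2; free energy (low modes after Grimme, 1 M) 71.2. The barrier of the second reaction, kind by kind, in kcal/mol: 75.4 (electronic energy), 72.3 (with zero-point energy), 72.6 (enthalpy), 72.0 (free energy, harmonic, 1 atm), 71.9 (free energy, low modes after Grimme, 1 M).

What does the zero-point term do to each barrier? In the calculation, zero-point energy shifts the first reaction's barrier by -4.4 kcal/mol and the second reaction's by -3.1 kcal/mol; 1.3 kcal/mol lies between the two steps, and the lower one is the first reaction's. And what of the step from enthalpy to free energy? On that rung, going from enthalpy to free energy (harmonic, 1 atm) moves the first reaction's barrier by -0.7 kcal/mol and the second's by -0.6 kcal/mol: about the same step in both. Next come the zero-point steps of many other computed reactions. Set against a large body of them, -4.4 kcal/mol is the first reaction's zero-point step; the 2,900 computed reactions from one molecule with a hydrogen among the atoms whose bonds form or break have a median of -3.7 kcal/mol, with the first tenth at -5.5 kcal/mol and the last at -2.6 kcal/mol: it lies between the two tenths. -3.1 kcal/mol is the second reaction's zero-point step; the 4,051 computed reactions from one molecule with no hydrogen among the atoms whose bonds form or break have a median of -1.8 kcal/mol, with the first tenth at -3.3 kcal/mol and the last at -0.8 kcal/mol: it lies between the two tenths. Does the change of standard state on the way to the final kind of energy touch anything? A move of the standard state from 1 atm to 1 M changes neither free-energy barrier: one species goes in and one saddle point comes out in each reaction.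

Where, then, do the two barriers stand at the two ends of the walk? By the computed values, in electronic energy the two barriers lie within 1.0 kcal/mol of each other; in free energy (low modes after Grimme, 1 M) the second reaction's is the higher by 0.7 kcal/mol. Next come other pairs of this kind. Here, as in 81 of 100 pairs of this kind, the reaction with a hydrogen among the atoms whose bonds form or break has the lower zero-point step.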